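We start at the triple bond and read the board from left to right: `Clc1ccc(C[C:4]#[CH:6])cc1.C[S:5][OH:8]>>C[S@@:5]([C:4](Cc1ccc(Cl)cc1)=[CH2:6])=[O:8]`. C4 carries a methylene group, and that methylene links it to a chlorophenyl ring. C6 stands at the end of the triple bond and carries one hydrogen of its own. On the partner, S5 carries a methyl group and O8, and O8 carries H8. Two bonds form, C6-H8 and C4-S5, and one breaks, O8-H8. On the right, C4 and C6 are joined by a double bond, S5-O8 has become a double bond, C6 carries two hydrogens, and S5 stands on C4.

The step drawn here, read from left to right, is a syn addition of a sulfenic acid to an alkyne over five centres, giving the vinyl sulfoxide.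

Our question is plain. How high is the barrier of this step? And when we name that height, which kind of energy do we mean, with which method, in which medium? One saddle point stands behind every number we are about to write up, and we take them one at a time.

The level is ωB97M-V/def2-TZVP//B3LYP-D3(BJ)/def2-SVP in the gas phase and the energies are given in electronic energy, unless something else is named; a barrier is counted from the separated molecules. Our starting value on the board is a 10.6 kcal/mol barrier at ωB97M-V/def2-TZVP//B3LYP-D3(BJ)/def2-SVP in the gas phase, in electronic energy, above the separated molecules. Beside it we write a 9.4 kcal/mol barrier at ωB97M-V/def2-TZVP//B3LYP-D3(BJ)/def2-SVP in the gas phase, in electronic energy with zero-point energy, above the separated molecules.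

The enthalpy of activation is the heat content of the saddle point minus that of the separated molecules at a given temperature, with the thermal motion of the nuclei and the pressure-volume term counted in. For our step the calculation has an 8.6 kcal/mol barrier at ωB97M-V/def2-TZVP//B3LYP-D3(BJ)/def2-SVP in the gas phase, in enthalpy, above the separated molecules. The next column holds a 22.5 kcal/mol barrier at ωB97M-V/def2-TZVP//B3LYP-D3(BJ)/def2-SVP in the gas phase, in free energy (harmonic, 1 atm), above the separated molecules. Changing the standard state gives a 20.7 kcal/mol barrier at ωB97M-V/def2-TZVP//B3LYP-D3(BJ)/def2-SVP in the gas phase, in free energy (harmonic, 1 M), above the separated molecules. The low modes now get their own treatment, and we note a 23.1 kcal/mol barrier at ωB97M-V/def2-TZVP//B3LYP-D3(BJ)/def2-SVP in the gas phase, in free energy (low modes after Grimme, 1 atm), above the separated molecules. With the other standard state, that treatment yields a 21.2 kcal/mol barrier at ωB97M-V/def2-TZVP//B3LYP-D3(BJ)/def2-SVP in the gas phase, in free energy (low modes after Grimme, 1 M), above the separated molecules.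

Now we hold the structures still and change the method. With the saddle point and the minima on both sides kept as optimised at B3LYP-D3(BJ)/def2-SVP, the barrier in electronic energy above the separated molecules in the gas phase comes to 4.3 kcal/mol at B3LYP-D3(BJ)/def2-SVP, 6.3 kcal/mol at B3LYP-D3(BJ)/def2-TZVP, 2.0 kcal/mol at PBE0-D3(BJ)/def2-SVP, 3.3 kcal/mol at PBE0-D3(BJ)/def2-TZVP and 10.6 kcal/mol at ωB97M-V/def2-TZVP. Reading along that row, set against B3LYP-D3(BJ)/def2-SVP, B3LYP-D3(BJ)/def2-TZVP//B3LYP-D3(BJ)/def2-SVP raises the barrier, counted from the separated molecules, by 2.0 kcal/mol, both in electronic energy in the gas phase. In the next comparison, set against B3LYP-D3(BJ)/def2-SVP, PBE0-D3(BJ)/def2-SVP//B3LYP-D3(BJ)/def2-SVP lowers the barrier, counted from the separated molecules, by 2.3 kcal/mol, both in electronic energy in the gas phase. The remaining pair reads like this on the board: set against B3LYP-D3(BJ)/def2-SVP, PBE0-D3(BJ)/def2-TZVP//B3LYP-D3(BJ)/def2-SVP moves the barrier, counted from the separated molecules, by 1.0 kcal/mol, which counts as about the same, both in electronic energy in the gas phase.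

Two continuum media remain, each in two models. Taking the polar-solvent column of our board, going from the gas phase to a conductor-like polarizable continuum model of acetonitrile at B3LYP-D3(BJ)/def2-SVP, in electronic energy, raises the barrier, counted from the separated molecules, by 3.1 kcal/mol. In the second model of that medium, going from the gas phase to the SMD (solvation model based on density) continuum model of acetonitrile at B3LYP-D3(BJ)/def2-SVP, in electronic energy, raises the barrier, counted from the separated molecules, by 3.2 kcal/mol. Turning to the other medium, going from the gas phase to a conductor-like polarizable continuum model of toluene at B3LYP-D3(BJ)/def2-SVP, in electronic energy, raises the barrier, counted from the separated molecules, by 1.8 kcal/mol. Its second model completes the set: going from the gas phase to the SMD (solvation model based on density) continuum model of toluene at B3LYP-D3(BJ)/def2-SVP, in electronic energy, raises the barrier, counted from the separated molecules, by 2.0 kcal/mol.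

Where does the step lead? The path has a reaction energy of -16.7 kcal/mol at B3LYP-D3(BJ)/def2-SVP in the gas phase, in electronic energy, between the minima at the two ends of the path. The step has a reaction energy of -23.5 kcal/mol at ωB97M-V/def2-TZVP//B3LYP-D3(BJ)/def2-SVP in the gas phase, in electronic energy, between the minima at the two ends of the path.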